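Notes on one fork, for later use. Both paths start from the same two molecules, `C[C:5]#[N+:2][N-:6]c1ccccc1` and `N#CC[CH:8]=[CH2:7]`. In the phenyl-bearing molecule, C5 carries a methyl group and is drawn with a triple bond to N2; N2 bears the formal plus charge, and N6 bears the formal minus charge and the phenyl ring. In the alkene, C7 is the methylene end of the double bond and C8 is the carbon that carries the cyanomethyl group. Each path forms two bonds, one from C5 and one from N6, and both reach into the same double bond. C7-C8 drops to a single bond on either path. C5-N2 is drawn triple at the start and double in the product on either path. Each product holds a new five-membered ring.

What differs is the pairing of the ends. The substituted carbon at nitrogen path is `C[C:5]#[N+:2][N-:6]c1ccccc1.N#CC[CH:8]=[CH2:7]>>C[C:5]1=[N:2][N:6](c2ccccc2)[C@@H:8](CC#N)[CH2:7]1`: C5-C7 forms, N6-C8 forms, and the carbon with the cyanomethyl group ends up bonded to N6. Going round the ring of `C[C:5]1=[N:2][N:6](c2ccccc2)[C@@H:8](CC#N)[CH2:7]1`, the atoms run C5, N2, N6, C8, C7 and back to C5. The substituted carbon at carbon path is `C[C:5]#[N+:2][N-:6]c1ccccc1.N#CC[CH:8]=[CH2:7]>>C[C:5]1=[N:2][N:6](c2ccccc2)[CH2:7][C@H:8]1CC#N`: C5-C8 forms, N6-C7 forms, and the carbon with the cyanomethyl group ends up bonded to C5. Going round the ring of `C[C:5]1=[N:2][N:6](c2ccccc2)[CH2:7][C@H:8]1CC#N`, the atoms run C5, N2, N6, C7, C8 and back to C5.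

Open questions: which pairing comes with the lower barrier, and by how much? What do the two transition states look like? Do they differ in the charges on the atoms that react?

Terms for these notes: by bond order is meant the Wiberg bond order in the IAO basis, by charge the IAO charge, at B3LYP-D3(BJ)/def2-SVP.

Start with the geometry of the substituted carbon at nitrogen path. Its saddle point has lengths of 2.26 Å for C5-C7 and 2.55 Å for N6-C8 at the transition state of the substituted carbon at nitrogen path. Now the other pairing of atoms, on the substituted carbon at carbon path: the optimised structure has lengths of 2.32 Å for C5-C8 and 2.40 Å for N6-C7 at the transition state of the substituted carbon at carbon path. How far along their paths do these two structures stand? The transition state is early in both paths.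

Now the energies. Unless something else is named, barriers are counted from the separated molecules and given in electronic energy, in the gas phase, at ωB97M-V/def2-TZVP//B3LYP-D3(BJ)/def2-SVP. Setting path against path, from the substituted carbon at carbon path to the substituted carbon at nitrogen path the barrier in electronic energy above the separated molecules at ωB97M-V/def2-TZVP//B3LYP-D3(BJ)/def2-SVP in the gas phase goes down by 3.7 kcal/mol, from 5.5 kcal/mol to 1.8 kcal/mol. On the fork itself, the substituted carbon at nitrogen path is favoured over the substituted carbon at carbon path, of the paths computed. Worth keeping next to that: the barrier in electronic energy above the separated molecules at B3LYP-D3(BJ)/def2-SVP in the gas phase on the substituted carbon at nitrogen path, -2.2 kcal/mol, is lower than that on the substituted carbon at carbon path, 1.4 kcal/mol. And the two ring products? The reaction energy in electronic energy between the separate, relaxed molecules of the two sides at ωB97M-V/def2-TZVP//B3LYP-D3(BJ)/def2-SVP in the gas phase on the substituted carbon at nitrogen path, -70.7 kcal/mol, is lower than that on the substituted carbon at carbon path, -68.6 kcal/mol.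

Next, the two transition states side by side, one atom at a time. C5 takes a new bond on either path, and it stays bonded to N2 throughout. What charge does it carry at the saddle point? The charge on C5 at the transition state of the substituted carbon at nitrogen path, 0.09 e, is more positive than that at the transition state of the substituted carbon at carbon path, 0.04 e. N6 is the other reacting end, the atom with the phenyl ring. And its charge? The charge on N6 at the transition state of the substituted carbon at nitrogen path, -0.24 e, is more negative than that at the transition state of the substituted carbon at carbon path, -0.20 e. For the alkene carbons, the substituted carbon at nitrogen path shows a charge of -0.31 e on C7 at the transition state of the substituted carbon at nitrogen path and a charge of -0.13 e on C8. The substituted carbon at carbon path shows a charge of -0.16 e on C8 at the transition state of the substituted carbon at carbon path and a charge of -0.28 e on C7.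

Does the charge on C5 at the transition state go along with the barrier in this pair?

In this pair the lower barrier in electronic energy above the separated molecules at ωB97M-V/def2-TZVP//B3LYP-D3(BJ)/def2-SVP in the gas phase goes with the more positive charge on C5 at the transition state.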